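Two bonds have to be made and one broken in the step `C=[C:9](C[C:8](C)=[C:6](N)N)[CH:2]=O>>C=[C:9]1C[C:8]1(C)[C:6](N)(N)[CH:2]=O`: C6-C2 and C8-C9 form, and C9-C2 breaks. A class means here the same pattern of bonds that form, break or change their order, between the same elements; its members are steps of two public data sets, computed anew. The reactant is acyclic and holds two carbon-carbon double bonds and an aldehyde group. C6 is one end of a double bond, and it bears two amino groups and no hydrogen. C8, the other end of that double bond, bears a methyl group and a methylene carbon. This methylene carbon links C8 to C9, so C8 and C9 stand one carbon apart in the chain. C9 belongs to the second double bond, whose other end is a terminal methylene group, and it also bears the aldehyde carbon C2. C2 carries one hydrogen and a double bond to oxygen. All four reacting atoms are carbon, and every nitrogen and oxygen atom stands outside the set of bonds that change. C9-C2 breaks, which takes the aldehyde group off C9, and C6-C2 forms, which puts it on C6. C6-C8 drops to a single bond. C8-C9 closes a three-membered carbocycle made up of C8, C9 and the linking methylene carbon. The new ring carries the methyl group on C8, the exocyclic methylene group on C9, and on C8 also the carbon C6, which now bears both amino groups and the aldehyde group. At the saddle point the reacting atoms C2, C6, C8 and C9 form a ring of four atoms. The geometries come from B3LYP-D3(BJ)/def2-SVP; the barriers, electronic energies in the gas phase, count from the minimum at the reactant end of the path. At B3LYP/def2-SVP this step's barrier is 73.2 kcal/mol, at B3LYP-D3(BJ)/def2-SVP 72.1 kcal/mol: a move by -1.1 kcal/mol. Eight of ten of the 256 steps of its class computed alike show a move between -1.8 kcal/mol and +0.2 kcal/mol, with a median of -0.5 kcal/mol: this step lies inside that span. Between B3LYP/def2-SVP and B3LYP-D3(BJ)/def2-SVP the class's median move is small, -0.5 kcal/mol: on a next step of this class computed alike it is the allowance that counts: 1.3 kcal/mol around the barrier at B3LYP/def2-SVP with the median added, as in eight of ten or more of these steps. For this step the sum is 72.7 kcal/mol and the barrier at B3LYP-D3(BJ)/def2-SVP 72.1 kcal/mol: 0.6 kcal/mol apart, within the allowance; taken as it is, the barrier at B3LYP/def2-SVP misses that at B3LYP-D3(BJ)/def2-SVP by 1.1 kcal/mol; this step is itself among the 256 steps counted.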